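Let us begin with the drawing, `C=[C:4]1C[N:1]=[CH:7][O:3]1>>C=[C:4]1C[N:1]1[CH:7]=[O:3]`. What sits around the reacting atoms? In the reactant `C=[C:4]1C[N:1]=[CH:7][O:3]1` you see a ring of five atoms. C4 is a ring carbon that carries a methylene group outside the ring through a double bond, and its ring neighbours are O3 on one side and a ring methylene carbon on the other. That ring methylene carbon is bonded to N1. N1 is drawn with a double bond to C7, and C7 bears one hydrogen and is bonded to O3.

Now look at the product `C=[C:4]1C[N:1]1[CH:7]=[O:3]`. What has happened to the skeleton? C4-N1 forms, and C4-O3 breaks. C4, the ring methylene carbon and N1 now make up a ring of three atoms, and the methylene group outside the ring still stands on C4. C7-O3 rises to a double bond, and C7-N1 drops to a single bond, so C7 ends as a formyl group on N1.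

Which atoms take part at the saddle point? N1, C7, O3 and C4, and there the reacting atoms form a ring of four atoms.

The saddle point and the minima on both sides were optimised at B3LYP-D3(BJ)/def2-SVP; every other level is a single point on those structures. Two things are open. How high is the barrier of this step? And how far does the number differ from one level to another?

Before any energy you need the convention: the level is B3LYP-D3(BJ)/def2-SVP in the gas phase and the energies are given in electronic energy, unless something else is named; a barrier is counted from the minimum at the reactant end of the path.

As for the height of the barrier, with the saddle point and the minima on both sides kept as optimised at B3LYP-D3(BJ)/def2-SVP, the barrier in electronic energy above the minimum at the reactant end of the path in the gas phase comes to 70.0 kcal/mol at B3LYP-D3(BJ)/def2-SVP, 70.4 kcal/mol at B3LYP/def2-SVP, 74.4 kcal/mol at M06-2X/def2-TZVP and 72.4 kcal/mol at ωB97M-V/def2-TZVP.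

What about the two ends of the path? The level of the optimisation yields a reaction energy of 25.0 kcal/mol in electronic energy between the minima at the two ends of the path at B3LYP-D3(BJ)/def2-SVP in the gas phase. Next in the same order of levels comes a reaction energy of 24.6 kcal/mol in electronic energy between the minima at the two ends of the path at B3LYP/def2-SVP//B3LYP-D3(BJ)/def2-SVP in the gas phase. After that you find a reaction energy of 26.2 kcal/mol in electronic energy between the minima at the two ends of the path at M06-2X/def2-TZVP//B3LYP-D3(BJ)/def2-SVP in the gas phase. The fourth value is a reaction energy of 28.3 kcal/mol in electronic energy between the minima at the two ends of the path at ωB97M-V/def2-TZVP//B3LYP-D3(BJ)/def2-SVP in the gas phase.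

Now set each of the other barriers against that of the optimisation's own level, one at a time. In electronic energy in the gas phase, the change from B3LYP-D3(BJ)/def2-SVP to B3LYP/def2-SVP//B3LYP-D3(BJ)/def2-SVP moves the barrier, counted from the minimum at the reactant end of the path, by 0.4 kcal/mol, which counts as about the same. In electronic energy in the gas phase, the change from B3LYP-D3(BJ)/def2-SVP to M06-2X/def2-TZVP//B3LYP-D3(BJ)/def2-SVP raises the barrier, counted from the minimum at the reactant end of the path, by 4.4 kcal/mol. In electronic energy in the gas phase, the change from B3LYP-D3(BJ)/def2-SVP to ωB97M-V/def2-TZVP//B3LYP-D3(BJ)/def2-SVP raises the barrier, counted from the minimum at the reactant end of the path, by 2.4 kcal/mol.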